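What barrier do two kinds of calculation give for `C[C:2]1=[C:8](c2ccccn2)[CH2:6][CH:4]=[CH:7][CH2:9]1>>C[c:2]1[c:8](-c2ccccn2)[cH:6][cH:4][cH:7][cH:9]1.[H][H]`, and what do I allow for on a next step of its class?

As drawn, from left to right, this step is a loss of dihydrogen from a cyclohexa-1,4-diene to an arene.

The bonds to make and break come straight from the labels: H6-H9 forms, while H6-C6 and C9-H9 break. The reactant has a ring of six carbons, running C2, C8, C6, C4, C7, C9, with its double bonds drawn at C8-C2 and C7-C4. C6 and C9 are the two methylene carbons, and they stand opposite each other across the ring. Each bears two hydrogens: H6 is one of the pair on C6, and H9 is one of the pair on C9. C6 is bonded to C8, which carries a pyridine ring, attached through the pyridine carbon next to its nitrogen. C9 is bonded to C2, which carries the methyl group. C4 and C7 bear one hydrogen each. What is new in the product is a benzene ring, in which C6-C8, C6-C4, C2-C9 and C9-C7 gain double-bond character and C6 and C9 bear one hydrogen each. Beside it stands a free molecule of dihydrogen, H6-H9.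

The geometries come from B3LYP-D3(BJ)/def2-SVP; the barriers, electronic energies in the gas phase, count from the reactant at its lowest located minimum. +0.6 kcal/mol: by so much this step's barrier moves from B3LYP-D3(BJ)/def2-SVP, 44.7 kcal/mol, to B3LYP-D3(BJ)/def2-TZVP, 45.3 kcal/mol. That move has a median of +0.4 kcal/mol in its class (100 steps computed alike) and runs from +0.2 kcal/mol to +0.6 kcal/mol in eight of ten: this step lies at the upper edge of that span. For a next step of this class computed alike, add the class's median to its barrier at B3LYP-D3(BJ)/def2-SVP and allow 0.2 kcal/mol either way for the barrier at B3LYP-D3(BJ)/def2-TZVP: the sum lay that near in eight of ten or more of the steps counted. Left as it stands, this step's 44.7 kcal/mol at B3LYP-D3(BJ)/def2-SVP lies 0.6 kcal/mol from its barrier at B3LYP-D3(BJ)/def2-TZVP; the sum with the median, 45.1 kcal/mol, is 0.2 kcal/mol off, within the allowance. The 100 steps counted do not include this step.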